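Which bonds have to be made and broken, and between which labelled atoms, in `C[N-:5][N+:4]#[C:3]C(F)(F)F.C1CC1[CH:8]=[CH2:9]>>C[N:5]1[N:4]=[C:3](C(F)(F)F)[C@@H:8](C2CC2)[CH2:9]1`?

As drawn, from left to right, this step is a 1,3-dipolar cycloaddition of a nitrile imine to an alkene.

On the product side two bonds are new: C3-C8 forms and N5-C9 forms. No pair of bonded atoms comes apart. The triple bond C3-N4 stands as a double bond in the product, and the double bond C8-C9 drops to a single bond.

What are the two molecules on the left? The nitrile imine `C[N-:5][N+:4]#[C:3]C(F)(F)F` has a methyl group and a formal negative charge on N5, a formal positive charge on N4, and a trifluoromethyl group on C3. The alkene `[CH2:9]=[CH:8]C1CC1` has one hydrogen and a cyclopropyl ring on C8, and C9 is its methylene end.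

What stands on the right? It is one molecule, `C[N:5]1[CH2:9][C@H:8](C2CC2)[C:3](C(F)(F)F)=[N:4]1`, with no formal charges and a ring of five atoms: N5, N4, C3, C8 and C9. C8 is bonded to C3, C9, the cyclopropyl ring and a hydrogen, and it is a stereocentre drawn in one configuration. C9 is a ring methylene between C8 and N5.

Electronic energies in the gas phase are used throughout; each reaction energy is taken between the separate, relaxed molecules of the two sides; the geometries come from B3LYP-D3(BJ)/def2-SVP and stay the same at both levels.

From B3LYP-D3(BJ)/def2-SVP to B3LYP-D3(BJ)/def2-TZVP this step's reaction energy goes from -70.3 kcal/mol to -61.4 kcal/mol; that is a shift of +8.9 kcal/mol.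

Among the 323 steps counted for this class, the median shift is +6.8 kcal/mol and eight of ten fall between +5.8 kcal/mol and +9.1 kcal/mol; this step is among those counted and lies inside that span.

For a further step in this class, the class's rule gives its reaction energy at B3LYP-D3(BJ)/def2-TZVP as the one at B3LYP-D3(BJ)/def2-SVP plus 6.8 kcal/mol, allowing 2.3 kcal/mol (how far the span above reaches from its median); it is the shift's spread that the margin measures: how near either level comes to the true value is another matter.

Applied to this step, the rule turns -70.3 kcal/mol into -63.5 kcal/mol (plus 6.8 kcal/mol), where B3LYP-D3(BJ)/def2-TZVP gives -61.4 kcal/mol, a gap of 2.1 kcal/mol, inside the margin. B3LYP-D3(BJ)/def2-TZVP puts this step's reaction energy too high: on the same geometries ωB97M-V/def2-TZVP gives -74.0 kcal/mol.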